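`N[C:9](N)=[N:3]O.C[C:5](=O)[NH2:7]`

Two amino groups sit on C9 in `N[C:9](N)=[N:3]O`, and the double bond of C9 runs to N3, which carries a hydroxy group. In `C[C:5](=O)[NH2:7]`, C5 carries a methyl group and a carbonyl oxygen, and its remaining neighbour is the amino nitrogen N7. The product as drawn is `C[C:5](=O)[N:3](O)[C:9](N)(N)[NH2:7]`: N3 now carries the hydroxy group, the acetyl carbon C5 and C9, while C9 carries three amino groups. Going across the arrow, N7-C9 forms and C5-N3 forms, C5-N7 breaks, and C9-N3 drops to a single bond, all in the same step. The amino nitrogen N7 thus changes carbon, and the acetyl group passes to N3.

The saddle point and the minima on both sides were optimised at B3LYP-D3(BJ)/def2-SVP, and every other level in this discussion is a single point on those geometries. At that saddle point the reacting atoms form a ring of four atoms, C5, N3, C9 and N7. How high does this saddle point lie above the separated molecules, and how far does that number differ from one level to the next?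

Energies are given in electronic energy at B3LYP-D3(BJ)/def2-SVP in the gas phase, unless something else is named, and a barrier is counted from the separated molecules. The shifts come ahead of the barriers. Begin with the dispersion term: at B3LYP-D3(BJ)/def2-SVP, in electronic energy, the D3(BJ) dispersion term lowers the barrier, counted from the separated molecules, by 6.8 kcal/mol. The next level replaces both the density functional and the basis set. Set against B3LYP-D3(BJ)/def2-SVP, M06-2X/def2-TZVP//B3LYP-D3(BJ)/def2-SVP raises the barrier, counted from the separated molecules, by 4.3 kcal/mol, both in electronic energy in the gas phase.

Then the barriers themselves, with the geometry's own level at the head. With the saddle point and the minima on both sides kept as optimised at B3LYP-D3(BJ)/def2-SVP, the barrier in electronic energy above the separated molecules in the gas phase comes to 42.7 kcal/mol at B3LYP-D3(BJ)/def2-SVP, 49.5 kcal/mol at B3LYP/def2-SVP and 47.0 kcal/mol at M06-2X/def2-TZVP.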